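At the reactant end of the path there are two ketenes, the unsubstituted one `C=C=O` and the one with an ethyl group, `CCC=C=O`. Written with labels on the reacting atoms, the reaction is `O=[C:9]=[CH2:2].CCC=[C:5]=[O:4]>>CC/C=[C:5]1/[CH2:2][C:9](=O)[O:4]1`.

The step drawn here, read from left to right, is a [2+2] cycloaddition of two ketenes to a 4-alkylidene beta-lactone (the diketene type).

Start with the atoms. In the first ketene, C2 is the methylene end and C9 the central carbon, which carries its own oxygen. In the second ketene, C5 is the central carbon and O4 its oxygen, and the carbon next to C5 bears the ethyl group. The product `CC/C=[C:5]1/[CH2:2][C:9](=O)[O:4]1` holds a four-membered ring. Going round it, C5 is joined to C2, C2 to C9, C9 to O4, and O4 back to C5. The ring takes C2 and C9 from the first ketene, C5 and O4 from the second.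

Two bonds form: C2-C5, which joins carbon to carbon, and C9-O4, which joins carbon to oxygen. C2-C9 drops to a single bond. C5-O4 drops to a single bond as well. The carbonyl oxygen on C9 stays double-bonded on both sides of the arrow, and so does the carbon bearing the ethyl group, which stays attached to C5 by its double bond. None of the bonds of the ethyl group is among those that change.

Anyone planning this reaction has three things to ask. How high is the barrier? Where along the stretch in which the bonds change does the transition state lie? And do C2-C5 and C9-O4 change together, or one after the other?

For the numbers that come, barriers are counted from the complex of the two partners; unless something else is named they are given in electronic energy, in the gas phase, at B3LYP-D3(BJ)/def2-SVP. For the bonds, the charges are IAO charges and the bond orders are of Wiberg's kind, in the IAO basis.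

Two pairs of atoms are the ones to watch: C2 with C5, and C9 with O4. At 2% of the stretch of the path in which the bonds change the electronic energy at B3LYP-D3(BJ)/def2-SVP in the gas phase is 9.5 kcal/mol above the complex of the two partners, with C2-C5 at 2.41 Å (bond order 0.10), C9-O4 at 2.85 Å (0.02).

Now move along the path to its highest point. Where does the transition state lie? The transition state lies at 45% of the stretch of the path in which the bonds change. Judged by how far the bond changes have come, the transition state is central.

And how high is that point? The climb comes out as a 23.2 kcal/mol barrier in electronic energy above the complex of the two partners at B3LYP-D3(BJ)/def2-SVP in the gas phase. Right beside it stands a 24.0 kcal/mol barrier in electronic energy above the complex of the two partners at ωB97M-V/def2-TZVP//B3LYP-D3(BJ)/def2-SVP in the gas phase.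

Now to the two new bonds. Do they change together, or one after the other? Along the path C9-O4 lags behind C2-C5. C2-C5 is half changed at 30% of the stretch of the path in which the bonds change, and C9-O4 is half changed at 70% of that stretch.

Look at the two pairs of atoms once more, at the transition state itself: at 45% of the stretch of the path in which the bonds change the electronic energy at B3LYP-D3(BJ)/def2-SVP in the gas phase is 23.2 kcal/mol above the complex of the two partners, with C2-C5 at 1.63 Å (bond order 0.74), C9-O4 at 2.41 Å (0.16). The point at 45% of that stretch is not the path's end: its energy stands 49.5 kcal/mol above the minimum at the product end of the path. The calculation gives a reaction energy in electronic energy between the minima at the two ends of the path at B3LYP-D3(BJ)/def2-SVP in the gas phase that comes to -26.3 kcal/mol.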